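The forecaster could see the structures, the bonds that change and what was asked; it could see no number of the calculation. The step as drawn is `C=C[C:1]([CH:2]=[CH2:5])=[O:6].c1ccc(S[CH:4]=[CH2:7])cc1>>C=C[C:1]1=[CH:2][CH2:5][CH2:7][C@@H:4](Sc2ccccc2)[O:6]1`.

The step drawn here, read from left to right, is a hetero-Diels-Alder reaction of a heterodiene with an alkene.

Partner A is `C=C[C:1](=[O:6])[CH:2]=[CH2:5]`, which bears C1, C2, C5 and O6, and partner B is `[CH2:7]=[CH:4]Sc1ccccc1`, which bears C4 and C7. Two bonds form, C5-C7 and O6-C4, and a six-membered ring closes through C1, C2, C5, C7, C4 and O6. In that ring C2-C1 rises to a double bond. Each of C1-O6, C5-C2 and C7-C4 drops to a single bond. The second vinyl group stays on C1 as a substituent, and the phenylthio group stays on C4.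

What should happen when the two molecules meet? The forecaster reasoned that the sulfur lone pair would push electron density onto C7. It reasoned that C5 would be the electrophilic terminus of partner A, and that this pairing would carry C5-C7 forward first. C4 should take on a cation-like character with help from the sulfur, and the oxygen should reach it only loosely. From this the forecaster expected C5-C7 to be clearly forming yet still stretched from a full bond. O6-C4 should still be long, with little bonding there yet.

The height of the barrier was a separate matter. The forecaster reasoned that the sulfur on the alkene should lower the barrier somewhat, and that dispersion corrections should shrink it further. For the position on the path, the forecaster concluded that one bond clearly forming and the other hardly begun, in a geometry still like the diene, would make the transition state early.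

How high is the climb, then? The setting, unless another is named: electronic energy, B3LYP-D3(BJ)/def2-SVP, the gas phase, with a barrier measured from the separated molecules. For this step the calculation arrives at a barrier that comes to 5.9 kcal/mol above the separated molecules, in electronic energy at B3LYP-D3(BJ)/def2-SVP in the gas phase.

The blind forecast of 18.0 kcal/mol for the barrier in electronic energy above the separated molecules at B3LYP-D3(BJ)/def2-SVP in the gas phase was 12.1 kcal/mol too high.

What does each molecule pay to reach the shape of the saddle point? The electronic distortion energy of partner A at B3LYP-D3(BJ)/def2-SVP in the gas phase, 16.3 kcal/mol, is larger than that of partner B, 13.2 kcal/mol. Once distorted, the partners meet with an electronic interaction energy of -23.5 kcal/mol between the two distorted partners at the transition state at B3LYP-D3(BJ)/def2-SVP in the gas phase. Past the saddle point, the closed ring comes with a reaction energy of -34.7 kcal/mol between the separate, relaxed molecules of the two sides, in electronic energy at B3LYP-D3(BJ)/def2-SVP in the gas phase.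

Which of the two frontier gaps is the narrower one? The gap from the HOMO of partner B to the LUMO of partner A, 3.5 eV, is smaller than the gap from the HOMO of partner A to the LUMO of partner B, 6.4 eV.

Which way does charge travel between the molecules? By bond order is meant the Wiberg bond order in the IAO basis, by charge the IAO charge. In the computed structure, partner B has given up 0.28 e of charge at the transition state, and partner A has taken up 0.28 e of charge at the transition state. At the oxygen the calculation has O6 with a charge of -0.44 e at the reactant end of the path, then O6 with a charge of -0.53 e at the transition state.

Now the carbon-carbon bond of the new ring. The calculation places a C5-C7 distance of 1.53 Å at the product end of the path against a C5-C7 distance of 1.88 Å at the transition state.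

The forecast of 2.12 Å for C5-C7 was 0.24 Å too long.

The carbon-oxygen bond of the ring comes next. Its two ends of interest are an O6-C4 distance of 1.42 Å at the product end of the path and an O6-C4 distance of 2.73 Å at the transition state.

The forecast of 2.62 Å for O6-C4 was 0.11 Å too short, which counts as a hit.

What is moving at the saddle point, and how far has each bond come there? The optimised structure has a single imaginary frequency of 393i cm-1, and C5-C7 makes up 95% of the stretching of the two forming bonds in the imaginary mode. The forming bonds appear as C5-C7 with a bond order of 0.58 at the transition state and O6-C4 with a bond order of 0.11. The bonds of the starting framework stand as C2-C1 with a bond order of 1.25, C5-C2 with a bond order of 1.35 and C1-O6 with a bond order of 1.53. On the scale from reactants to product, C5-C7 stands at 57% of its change in bond order, and O6-C4 stands at 12% of its change in bond order. Across the pair, the two forming bonds have made 34% of their change in bond order on average.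

The blind forecast that the transition state would be early holds: the transition state is early. With the geometries unchanged, a better level, ωB97M-V/def2-TZVP, gives this step a barrier of 14.6 kcal/mol.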